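`c1(Br)c(c(cc(c1)Br)C(N(C[CH:5]=[CH2:1])c1[c:3]c(C(c2c(ccc(C)c2)C)=O)c(cc1)Oc1ccc(Cl)cc1)=O)O`

How high is the barrier for radical carbon C3 to bond to C5 of the allyl group on the neighbouring nitrogen? Here is the step as drawn: `c1(Br)c(c(cc(c1)Br)C(N(C[CH:5]=[CH2:1])c1[c:3]c(C(c2c(ccc(C)c2)C)=O)c(cc1)Oc1ccc(Cl)cc1)=O)O>>[C@@H:5]1([c:3]2c(ccc(c2C(=O)c2c(C)ccc(c2)C)Oc2ccc(Cl)cc2)N(C1)C(=O)c1c(O)c(Br)cc(c1)Br)[CH2:1]`

What happens here is a closure of a five-membered ring by an aryl radical on an allyl group.

Reading the drawing: C3 sits in the central aryl ring, between the ring carbon bearing the ketone carbonyl and the ring carbon bearing nitrogen. That ketone links to a dimethylphenyl ring, and the next ring carbon along bears the chlorophenoxy group. The nitrogen also carries an amide carbonyl, attached to a ring with two bromines and a hydroxyl group. C5 is the inner alkene carbon of the allyl group, and C1 is its terminal methylene. One bond forms, C5-C3, and none breaks. C1-C5 turns into a single bond, and in the product the radical sits on C1.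

Open questions for me: how long is C5-C3 in the transition structure, and what does C1-C5 look like there? How much energy does the step cost, and where does it finish?

The alkene shows a C1-C5 separation of 1.33 Å at the reactant end of the path. The transition state has C5-C3 of length 2.31 Å in the transition state and C1-C5 at 1.34 Å at the saddle. Next to those stand C5-C3 at 1.52 Å at the path's product end and C1-C5 at 1.48 Å at the end of the path.

Now the energies: the zero is the minimum on the reactant side, with gas-phase electronic energy. Behind both geometries and energies stands OrbMol v2, a neural network potential.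

For the climb, the computation yields a barrier of 1.8 kcal/mol. The step as a whole comes with a -34.1 kcal/mol reaction energy from one end of the path to the other. The path was traced from a single starting conformer. The potential was built to copy ωB97M-V with def2-TZVPD.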